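The question is how two hydrogens pass from the alcohol `[OH:8][CH2:5]C(F)F` to the carbonyl compound `COC(OC)[C:9](C)=[O:2]`, and how high the barrier of that step is. On the alcohol side, C5 carries the difluoromethyl group, H5 and O8, and O8 carries H8. On the other side, C9 carries a methyl group and the dimethoxymethyl group and is double-bonded to O2. Drawn in full, the reaction is `FC(F)[CH2:5][OH:8].COC(OC)[C:9](C)=[O:2]>>FC(F)[CH:5]=[O:8].COC(OC)[C@H:9](C)[OH:2]`. As drawn, from left to right, this step is an uncatalysed transfer of two hydrogens from an alcohol to a carbonyl group. H5 moves from C5 to C9, and H8 moves from O8 to O2. So H5-C5 and O8-H8 break, H5-C9 and H8-O2 form, C5-O8 rises to a double bond, and C9-O2 drops to a single bond.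

The forecaster pictured both hydrogens crossing one cyclic array of atoms. The forecaster reasoned that a full hydride would have to cross a long carbon-to-carbon gap with no metal to help. It expected the difluoromethyl group to make the hydride on C5 a poorer donor. It expected the dimethoxymethyl group to make C9 more electrophilic. The forecaster concluded that the barrier would lie somewhat below that of an unsubstituted alcohol-ketone pair. The forecaster thought that the loss of O8-H8 and the gain of H8-O2 would be two faces of one proton motion and would progress together. The proton was expected to move ahead of the hydride, and the path was expected to run in two stages through one transition state. That transition state was expected to sit near the middle of the rearrangement.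

What follows is electronic energy at B3LYP-D3(BJ)/def2-SVP in the gas phase, with each barrier counted from the complex of the two partners, wherever nothing else is named. The bond orders are of Wiberg's kind, in the IAO basis. Look at H5-C9 and H8-O2 on the climb, where the point at 25% of the stretch of the path in which the bonds change has an electronic energy at B3LYP-D3(BJ)/def2-SVP in the gas phase of 22.9 kcal/mol above the complex of the two partners, with 1.60 Å for H5-C9 (bond order 0.15), 1.41 Å for H8-O2 (0.21), 1.14 Å for H5-C5 (0.77), 1.01 Å for O8-H8 (0.66).

Where does the transition state lie? The transition state lies at 39% of the stretch of the path in which the bonds change. The blind forecast that the transition state would be central holds: judged by how far the bond changes have come at the transition state, 52% on average (under 40% early, over 60% late), the transition state is central; the per cent of the stretch says where it lies on the way, which is another measure.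

How high is the transition state? The answer is a barrier of 39.3 kcal/mol at ωB97M-V/def2-TZVP//B3LYP-D3(BJ)/def2-SVP in the gas phase, in electronic energy, above the complex of the two partners. The path's own figure is a barrier of 33.3 kcal/mol at B3LYP-D3(BJ)/def2-SVP in the gas phase, in electronic energy, above the complex of the two partners. The blind forecast of 47.0 kcal/mol for the barrier in electronic energy above the complex of the two partners at B3LYP-D3(BJ)/def2-SVP in the gas phase came out 13.7 kcal/mol too high.

Do the changing bonds move together or one after the other? Along the path H8-O2 and H5-C9 change together. Concerning the sequence, the blind forecast that the two bonds would change together along the path is left without a verdict here. The forecast that the path would run in two stages does not hold: along the path the bonds change in one stage.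

Then look at H5-C5 and O8-H8, where the point at 97% of the stretch of the path in which the bonds change has an electronic energy at B3LYP-D3(BJ)/def2-SVP in the gas phase of 19.6 kcal/mol above the complex of the two partners, with 1.11 Å for H5-C9 (bond order 0.85), 0.97 Å for H8-O2 (0.80), 1.86 Å for H5-C5 (0.07), 1.82 Å for O8-H8 (0.07). At 97% of that stretch the path is not yet at its end: the energy there lies 4.7 kcal/mol above the minimum at the product end of the path. The step has a 14.9 kcal/mol reaction energy at B3LYP-D3(BJ)/def2-SVP in the gas phase, in electronic energy, between the minima at the two ends of the path.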